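How high is the barrier when this ketone takes up two hydrogens from a ruthenium complex? The step in question is drawn here: `Cc1nnc(SC[C:2](c2ccc3c(c2)OCCO3)=[O:5])s1.[RuH:6]<-1<-2<-3<-4<-5<-6(<-[c]7([cH]5[c]1(C)[cH]2[c]4(C)[cH]37)C)[N](CC[NH2:1]6)S(c1ccc(C)cc1)(=O)=O>>Cc1nnc(SC[C@@H:2](c2ccc3c(c2)OCCO3)[OH:5])s1.[Ru:6]1<-2<-3<-4<-5<-6(<-[cH]7[c]6(C)[cH]5[c]2([cH]3[c]47C)C)[NH:1]CC[N]1S(=O)(=O)c1ccc(C)cc1`

What happens here is the reduction of a carbonyl group by a ruthenium hydride and the amine bound beside it. The ligands on Ru6 at the start include mesitylene and a tosylated ethylenediamine. The source of both energies and geometries is OrbMol v2, a neural network potential. N1 is the amine nitrogen on Ru6, and it carries H1, while H6 sits on the metal itself. The ketone carbon C2 holds O5, a benzodioxane group and a methylene bearing the thiadiazolyl sulfide. In the drawing C2-H6 and O5-H1 form while Ru6-H6 and N1-H1 break. The two molecules make up a single complex at the start and at the end.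

The forecaster saw the structures, the type of step, the method and a remark on the start, but no number. The forecaster judged H6 moderately hydridic, and it reasoned that the sulfonyl group made the complex a weaker donor while stabilising the unsaturated amido product. It pictured the start as a hydrogen-bonded encounter complex, with the aromatic ring on C2 resting against the mesitylene, and it expected a modest barrier from that bound minimum. It rated the carbonyl as roughly average, the electron-rich aryl ring being offset by the sulfur-bearing methylene and the electron-poor thiadiazole, though it charged some cost for bending the aryl group towards the ring ligand. It expected an asynchronous transfer, with the hydride leading and the proton lagging, supported by a strengthening hydrogen bond to the developing alkoxide. It reasoned that the metal kept contact with the departing hydride. It judged the step slightly uphill, as donation from the amido nitrogen to the metal offset part of the cost of losing the hydride.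

In the arrangement computed, the aromatic ring on C2 faces the ring ligand of Ru6. OrbMol v2 was fitted to ωB97M-V/def2-TZVPD, and a small network trained at that level on similar steps corrected the electronic energies. No bond lengths are given for the start and the end, as too few were checked. Gas-phase electronic energy is meant, measured from the starting minimum. The step passes through a saddle point 14.3 kcal/mol above the start. The barrier starts from one conformer and arrangement of the partners, and a lower one may exist. For the barrier the forecast stood at 8.0 kcal/mol, 6.3 kcal/mol too low. Counted from the start, the final form is 2.7 kcal/mol higher, which leaves 11.6 kcal/mol for the reverse step. For the end minus the start the guess was 3.0 kcal/mol, 0.3 kcal/mol too high.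

At the transition state the hydride lies nearer to carbon than to the metal but still bridges both, and the proton is on the move. C2-H6 is 1.23 Å at the top of the barrier, and Ru6-H6 is 1.98 Å at the top of the barrier. On C2-H6 at the saddle point the forecaster named 1.55 Å, which is 0.32 Å too long, and on Ru6-H6 in the transition structure the forecaster offered 1.73 Å, which is 0.25 Å too short. At the top of the barrier O5-H1 measures 1.44 Å, and at the top of the barrier N1-H1 is 1.12 Å. The angle N1-H1-O5 is 164° at the top of the barrier, and at the top of the barrier the angle Ru6-H6-C2 comes to 143°. At the top of the barrier O5-C2 stands at 1.32 Å, and at the top of the barrier Ru6-N1 comes to 2.10 Å.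

Two reservations attach to this picture. A stop on the way, at an ion pair in which only the hydride has moved, is not ruled out by this method, and it would mean a second saddle point. Zero-point energy is left out of the electronic energies, and a hydrogen moves in this step. Just this step of the cycle was computed.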